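`F[C:1]([CH:7]=[CH2:3])=[CH2:2].C[N:8]=[O:6]`

The bonds change in a ring of six reacting atoms at the saddle point, made up of C3, C7, C1 and C2 of the fluorinated diene `C=CC(=C)F` and of N8 and O6 of the nitroso compound `CN=O`. The labelled equation is `F[C:1]([CH:7]=[CH2:3])=[CH2:2].C[N:8]=[O:6]>>C[N:8]1[CH2:3][CH:7]=[C:1](F)[CH2:2][O:6]1`. In the diene, C1 carries the fluorine and is joined to the methylene end C2 by a double bond and to C7 by a single bond; C7 is doubly bonded to the other methylene end, C3. In the nitroso compound, N8 carries a methyl group and is doubly bonded to O6. Two bonds form: C3-N8 is a new bond, and C2-O6 is a new bond as well. C3-C7 drops to a single bond. C1-C2 drops to a single bond. N8-O6 drops to a single bond. C7-C1 rises to a double bond. The product `CN1CC=C(F)CO1` is a heterocycle in which nitrogen and oxygen stand side by side and the fluorine sits on the remaining double bond. The approach is endo.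

The saddle point and the minima on both sides were optimised at B3LYP-D3(BJ)/def2-SVP in the gas phase; each other level enters as a single-point energy on those structures. Two things are open. How does the barrier of this step respond when another level is applied? How high is it at each level? As a convention, energies are given in electronic energy at B3LYP-D3(BJ)/def2-SVP in the gas phase, unless something else is named, and a barrier is counted from the separated molecules.

The shifts are taken with the change of functional in the same basis set as the starting case. For the first replacement, going from B3LYP-D3(BJ)/def2-SVP to PBE0-D3(BJ)/def2-SVP//B3LYP-D3(BJ)/def2-SVP, in electronic energy in the gas phase, moves the barrier, counted from the separated molecules, by 0.7 kcal/mol, which counts as about the same. With the triple-zeta basis set, going from B3LYP-D3(BJ)/def2-SVP to PBE0-D3(BJ)/def2-TZVP//B3LYP-D3(BJ)/def2-SVP, in electronic energy in the gas phase, raises the barrier, counted from the separated molecules, by 2.1 kcal/mol. For the remaining level, going from B3LYP-D3(BJ)/def2-SVP to ωB97X-D/6-311+G(d,p)//B3LYP-D3(BJ)/def2-SVP, in electronic energy in the gas phase, raises the barrier, counted from the separated molecules, by 6.5 kcal/mol.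

The barriers themselves come in the same order of levels. The geometry's own level yields a 5.0 kcal/mol barrier in electronic energy above the separated molecules at B3LYP-D3(BJ)/def2-SVP in the gas phase. The first single point returns a 4.3 kcal/mol barrier in electronic energy above the separated molecules at PBE0-D3(BJ)/def2-SVP//B3LYP-D3(BJ)/def2-SVP in the gas phase. Next stands a 7.2 kcal/mol barrier in electronic energy above the separated molecules at PBE0-D3(BJ)/def2-TZVP//B3LYP-D3(BJ)/def2-SVP in the gas phase. The series closes with an 11.6 kcal/mol barrier in electronic energy above the separated molecules at ωB97X-D/6-311+G(d,p)//B3LYP-D3(BJ)/def2-SVP in the gas phase.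

What does ring closure release at each level? The calculation finds a -34.7 kcal/mol reaction energy in electronic energy between the separate, relaxed molecules of the two sides at B3LYP-D3(BJ)/def2-SVP in the gas phase. The second level has a -42.3 kcal/mol reaction energy in electronic energy between the separate, relaxed molecules of the two sides at PBE0-D3(BJ)/def2-SVP//B3LYP-D3(BJ)/def2-SVP in the gas phase. The third level has a -36.8 kcal/mol reaction energy in electronic energy between the separate, relaxed molecules of the two sides at PBE0-D3(BJ)/def2-TZVP//B3LYP-D3(BJ)/def2-SVP in the gas phase. The fourth level has a -33.6 kcal/mol reaction energy in electronic energy between the separate, relaxed molecules of the two sides at ωB97X-D/6-311+G(d,p)//B3LYP-D3(BJ)/def2-SVP in the gas phase.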